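`Cl[C:8]#[N+:9][O-:1].CCO[C:7]1=[CH:3]C(=O)CCC1>>CCO[C@:7]12CCCC(=O)[C@H:3]1[C:8](Cl)=[N:9][O:1]2`

`[CH:8]#[N+:9][O-:1].CCO[C:7]1=[CH:3]C(=O)CCC1>>CCO[C@@:7]12CCCC(=O)[C@@H:3]1[CH:8]=[N:9][O:1]2`

The pair shown is made of two reactions of a single class: from left to right as drawn, a 1,3-dipolar cycloaddition of a nitrile oxide to an alkene each time.

One swap between the two: the chloro member has a chlorine atom on C8 where the hydrogen member has a hydrogen atom. Left-hand side of each: two molecules. One is the nitrile oxide, a chain of C8, N9 and O1 with a triple bond C8-N9, a positive charge on N9 and a negative charge on O1. The other is a six-membered ring ketone, identical in both members, with a ring double bond C3-C7 and an ethoxy group on C7; C3 is bonded to the carbonyl carbon. Right-hand side of each: one molecule, with a new five-membered ring of C3, C7, O1, N9 and C8 fused to the six-membered ring along C3-C7. New bonds: C8-C3 and O1-C7. C3-C7 drops to a single bond, C8-N9 is drawn as a double bond, and the two formal charges are gone. The changed group, chlorine or hydrogen, sits directly on C8 on both sides, one of the atoms whose bonds change: at the end of the chain in the nitrile oxide, and on the new ring, between C3 and N9, in the product.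

Structures are not part of the comparison: reactants and products are those optimised at B3LYP-D3(BJ)/def2-SVP for both levels; two reaction energies within 1.0 kcal/mol of each other are too close to call; otherwise the more negative one is named as the lower; the reaction energies compared are electronic ones, for the gas phase; either member's reaction energy is a difference between the separate, relaxed molecules of the two sides: right-hand side less left-hand side.

The chloro member's reaction energy at M06-2X/def2-TZVP amounts to -49.1 kcal/mol, the hydrogen member's to -40.3 kcal/mol; the two differ by 8.8 kcal/mol, with the chloro member the lower.

At ωB97M-V/def2-TZVP the reaction energy of the chloro member is -54.6 kcal/mol and that of the hydrogen member -44.4 kcal/mol: the chloro member is lower in reaction energy by 10.2 kcal/mol.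

The difference, the hydrogen member's reaction energy less the chloro member's, is itself a reaction energy: that of a formal exchange, the hydrogen member's reaction run forwards and the chloro member's run backwards.

From M06-2X/def2-TZVP to ωB97M-V/def2-TZVP, -5.5 kcal/mol is the shift of the chloro member's reaction energy and -4.1 kcal/mol that of the hydrogen member's; the difference between the two changes by 1.4 kcal/mol, from +8.8 kcal/mol to +10.2 kcal/mol.

In this class, where 865 pairs of 961 reactions are counted, a reaction energy shifts by 4.3 kcal/mol in the median, a difference by 0.3 kcal/mol (sizes only); eight in ten differences change by 0.7 kcal/mol at most; ranking is possible at M06-2X/def2-TZVP for 595 pairs: at ωB97M-V/def2-TZVP the ranking comes out the same in 561, opposite in none, too close to call in 34; this pair is part of that count.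

For a pair of the class that was not counted, take the difference as it stands at M06-2X/def2-TZVP and use that value at ωB97M-V/def2-TZVP: eight pairs out of ten stay within 0.7 kcal/mol; the lower member stays the lower in 561 of 595 pairs that can be ranked; single reaction energies are shifted at least twice as much, 4.3 kcal/mol against 0.3 kcal/mol in the median; agreement between the two settings is counted; the accuracy of either level is a separate matter.

This pair's own difference changes by 1.4 kcal/mol between the two settings, outside the rule's 0.7 kcal/mol; at M06-2X/def2-TZVP as at ωB97M-V/def2-TZVP, the lower reaction energy belongs to the chloro member.

How often such an estimate holds was counted on some computed cases of the class; for further cases it may hold less often.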